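The first thought on seeing `C[c:2]1[n:6][n:5][n:9](-c2cccc(-c3ccccc3)c2)[n:4]1>>C[C:2]#[N+:4][N-:9]c1cccc(-c2ccccc2)c1.[N:6]#[N:5]` would be of a five-membered ring that splits in a single event. As drawn, from left to right, this step is a loss of dinitrogen from a 2,5-disubstituted tetrazole to a nitrile imine. Counting around the ring from C2, the atoms run N6, N5, N9, N4 and back to C2. C2 bears a methyl group, and N9 bears a benzene ring with a phenyl group in the meta position. Two ring bonds break, C2-N6 and N9-N5. N6 and N5 are neighbours, and each has one ring bond to cut, so the pair can leave as dinitrogen. What stays behind is the chain of C2, N4 and N9, drawn with a triple bond between C2 and N4, a formal plus charge on N4 and a formal minus charge on N9. Anyone holding only the drawing can name these as the bonds to watch.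

The forecaster reasoned that neither the methyl group nor the aryl ring should be strong enough to pull the two bond breakings far apart. It expected both bonds to be stretched a good deal at the transition state. The forecaster argued that nitrogen-nitrogen bonds start shorter, so N9-N5 should stay somewhat shorter than C2-N6 there. The forecaster reasoned that the triple bond of dinitrogen would become strong only once the fragments had separated considerably. From this it concluded that the transition state should be late. The forecaster thought that the ring would give up its stabilisation on the way. It also reasoned that two ring bonds would have to break before the new triple bond was fully formed. Those two costs were expected to make up the barrier.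

Now for the computed structures, starting with the carbon-nitrogen bond. The intact ring has C2-N6 measuring 1.36 Å at the reactant end of the path. The transition state, with a single imaginary frequency of 439i cm-1, has C2-N6 measuring 1.78 Å at the transition state. The forecast of 2.10 Å for C2-N6 was 0.32 Å too long.

The nitrogen-nitrogen bond comes next. In the intact ring the calculation has N9-N5 measuring 1.33 Å at the reactant end of the path. The optimised transition state has N9-N5 measuring 2.19 Å at the transition state. The forecast of 1.98 Å for N9-N5 was 0.21 Å too short.

Distances are only one way to follow a bond that is breaking, so bond orders come in here. The bond orders are of Wiberg's kind, in the IAO basis and the charges are IAO charges, at B3LYP-D3(BJ)/def2-SVP. At the saddle point the two ring bonds under attack show a C2-N6 bond order of 0.53 at the transition state and an N9-N5 bond order of 0.31. The bond order of N9-N5 at the transition state, 0.31, is smaller than that of C2-N6, 0.53. The departing pair shows an N5-N6 bond order of 2.51 at the transition state, and the fragment left behind shows a C2-N4 bond order of 1.91.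

How far along is the step at this point? C2-N6 stands at 60% of its change in bond order, and N9-N5 stands at 76% of its change in bond order. The two breaking bonds have made 68% of their change in bond order on average. The blind forecast that the transition state would be late holds: this is a late transition state. Along the path the bonds change in one stage, and along the path C2-N6 lags behind N9-N5. In the motion that carries the molecule over the top, of the stretching of the two breaking bonds in the imaginary mode, C2-N6 makes up 87%.

The charges can be read atom by atom, each starting material value beside its value at the saddle point. For the atom that carries the aryl ring, the calculation has 0.15 e on N9 at the reactant end of the path and -0.18 e on N9 at the transition state. Within the departing pair, one atom has -0.21 e on N6 at the reactant end of the path and -0.06 e on N6 at the transition state. Its partner has -0.10 e on N5 at the reactant end of the path and -0.04 e on N5 at the transition state.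

What remains is the energy, which is what a chemist planning this step wants to see. Barriers are counted from the minimum at the reactant end of the path; unless something else is named they are given in free energy (harmonic, 1 M), in the gas phase, at M06-2X/def2-TZVP//B3LYP-D3(BJ)/def2-SVP. For the step as a whole, the calculation gives a reaction energy of 7.3 kcal/mol in free energy (harmonic, 1 M) between the minima at the two ends of the path at M06-2X/def2-TZVP//B3LYP-D3(BJ)/def2-SVP in the gas phase. The climb to the transition state comes out as a 41.1 kcal/mol barrier in free energy (harmonic, 1 M) above the minimum at the reactant end of the path at M06-2X/def2-TZVP//B3LYP-D3(BJ)/def2-SVP in the gas phase. The blind forecast of 39.0 kcal/mol for the barrier in free energy (harmonic, 1 M) above the minimum at the reactant end of the path at M06-2X/def2-TZVP//B3LYP-D3(BJ)/def2-SVP in the gas phase was 2.1 kcal/mol too low.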